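Which atoms change partners in this step, and what margin do I keep for a further step of the same class?

Start from what the drawing shows, `C[C:4]([O:9][CH2:1][C:7](c1cccnc1)=[CH2:8])=[S:3]>>C[C:4](=[O:9])[S:3][CH2:8][C:7](c1cccnc1)=[CH2:1]`: a methyl group on C4, and on C7 a pyridine ring, bound through a ring carbon, with the ring nitrogen one carbon removed from that point of attachment.

The step drawn here, read from left to right, is a [3,3] rearrangement of an O-allylic thiono compound to the S-allylic thiolo compound, drawn as one step.

On the left, C4 has a double bond to S3 and a single bond to O9. O9 is bonded to the methylene carbon C1, C1 is bonded to C7, and C7 has a double bond to the terminal methylene carbon C8.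

On the right, C4 has a double bond to O9 and a single bond to S3. S3 is bonded to the methylene carbon C8, C8 is bonded to C7, and C7 has a double bond to C1, now the terminal methylene carbon.

The new bond on the product side is S3-C8, and the bond that is gone is O9-C1. C4-O9 rises to a double bond and S3-C4 drops to a single bond. C1-C7 rises to a double bond and C7-C8 drops to a single bond.

Each reaction energy is taken between the reactant and the product, each at its lowest located minimum; the energies are electronic, in the gas phase; both levels are run on one set of geometries, from B3LYP-D3(BJ)/def2-SVP.

At B3LYP-D3(BJ)/def2-SVP this step's reaction energy is -13.3 kcal/mol; at ωB97M-V/def2-TZVP it is -14.8 kcal/mol, a shift of -1.5 kcal/mol.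

For this class (344 counted steps), the shift has its median at -1.3 kcal/mol; -1.9 kcal/mol to -0.8 kcal/mol holds eight of ten; among those counted, this step lies inside that span.

For a further step in this class, the reaction energy at ωB97M-V/def2-TZVP is estimated as the one at B3LYP-D3(BJ)/def2-SVP less 1.3 kcal/mol, usually to within 0.6 kcal/mol (how far that span reaches from its median); the margin tells how well the one level can stand in for the other in this class, not how accurate either is.

Applied to this step, the rule turns -13.3 kcal/mol into -14.6 kcal/mol (less 1.3 kcal/mol); the calculation at ωB97M-V/def2-TZVP has -14.8 kcal/mol; the two values lie 0.2 kcal/mol apart, inside the margin.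

How often such an estimate holds was counted on some computed cases of the class; for further cases it may hold less often.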